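On seeing `C[N:3]=[N+:1]=[N-:6].COC(C[C:9]#[CH:2])OC>>COC(C[c:9]1[n:6][n:1][n:3](C)[cH:2]1)OC`, the forecaster thought first that the substituents on both partners would perturb the reaction only weakly. As drawn, from left to right, this step is a 1,3-dipolar cycloaddition of an azide to an alkyne. Partner A is `C[N:3]=[N+:1]=[N-:6]`, which bears N1, N3 and N6, and partner B is `[CH:2]#[C:9]CC(OC)OC`, which bears C2 and C9.

The labels can be read directly off the drawing. N6 is the terminal nitrogen of the azide chain, N1 is its centre, and N3 carries the methyl group. C2 carries the hydrogen of the alkyne, and C9 carries a methylene group that leads on to a carbon with two methoxy groups. On the product side N3-C2 and N6-C9 are new bonds, and a five-membered ring closes through C2, C9, N6, N1 and N3.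

The forecaster judged the methyl group on N3 to be a mild electron donor. It judged the chain on C9 to be saturated and slightly withdrawing. The forecaster reasoned that this chain would neither activate the alkyne strongly nor bias the orbital coefficients much. With no strong donor-acceptor pairing across the partners, the frontier-orbital gap should stay fairly large. The barrier should then be what an unactivated pair of partners would need.

For the two new bonds, the forecaster mistook N6 for the more nucleophilic end of the azide, which is in fact the substituted nitrogen, N3. C9 was thought to be the slightly more electron-poor of the two alkyne carbons. On the forecaster's premises, N6-C9 should be somewhat shorter than N3-C2 at the transition state. The methyl-bearing N3 was expected to lag a little.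

The forecaster then weighed two opposing influences on the look of the transition state. It reasoned that a strongly exothermic reaction would pull the transition state earlier. It argued that the ring closure would need substantial geometric reorganization. The forecaster concluded that the transition state would be central.

The calculation can now take up these questions one at a time, and the energies come first. Unless something else is named, an energy here is an electronic energy at ωB97M-V/def2-TZVP on geometries from B3LYP-D3(BJ)/def2-SVP in the gas phase and a barrier is counted from the separated molecules. On the frontier orbitals of the separated molecules, the gap from the HOMO of partner B to the LUMO of partner A at B3LYP-D3(BJ)/def2-SVP, 6.4 eV, is smaller than the gap from the HOMO of partner A to the LUMO of partner B at B3LYP-D3(BJ)/def2-SVP, 8.1 eV. On the cost of reshaping each molecule for the saddle point, the electronic distortion energy of partner B at B3LYP-D3(BJ)/def2-SVP in the gas phase, 7.6 kcal/mol, is smaller than that of partner A, 18.1 kcal/mol. The 18.1 kcal/mol of electronic energy to distort partner A, the 7.6 kcal/mol of electronic energy to distort partner B and the electronic interaction energy of -11.3 kcal/mol between them add up to the barrier of 14.4 kcal/mol in electronic energy above the separated molecules at B3LYP-D3(BJ)/def2-SVP in the gas phase. The reference figure for this step is a barrier of 19.8 kcal/mol above the separated molecules, in electronic energy at ωB97M-V/def2-TZVP//B3LYP-D3(BJ)/def2-SVP in the gas phase. The blind forecast of 26.0 kcal/mol for the barrier in electronic energy above the separated molecules at ωB97M-V/def2-TZVP//B3LYP-D3(BJ)/def2-SVP in the gas phase turned out 6.2 kcal/mol too high.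

The geometry of the saddle point comes next, one new bond at a time. The optimised structure has N3-C2 at 2.18 Å at the transition state. The forecast of 2.28 Å for N3-C2 turned out 0.10 Å too long, which counts as a hit. At the terminal nitrogen, the same structure has N6-C9 at 2.20 Å. The forecast of 2.18 Å for N6-C9 turned out 0.02 Å too short, which counts as a hit.

What remains is how far the bonding has moved at that point. By bond order is meant the Wiberg bond order in the IAO basis, by charge the IAO charge, at B3LYP-D3(BJ)/def2-SVP. The two new contacts show a bond order of 0.28 for N3-C2 at the transition state and a bond order of 0.28 for N6-C9. Within the azide chain and between the alkyne carbons, the computed structure shows a bond order of 1.47 for N3-N1, a bond order of 2.12 for N1-N6 and a bond order of 2.55 for C2-C9. The path runs in one stage, and along the path N3-C2 and N6-C9 change together. The calculation assigns the step a synchronicity of 0.98 at the transition state. N3-C2 has covered 22% of the way to its product bond order at the transition state, and N6-C9 has covered 21% of the way to its product bond order. On average the two forming bonds stand at 22% of their change in bond order. The blind forecast that the transition state would be central does not hold: the transition state is early.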